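The bonds to be made in `Cl[C:7]1=[CH:1][CH:9]=[CH:3]C1.N#C[C:6]#[CH:8]>>N#C[C:6]1=[CH:8][C@:7]2(Cl)C[C@H:3]1[CH:9]=[CH:1]2` are two, C7-C8 and C3-C6; four others only change order. As drawn, from left to right, this step is a Diels-Alder reaction with an alkyne as the dienophile.

The diene is `Cl[C:7]1=[CH:1][CH:9]=[CH:3]C1`, a five-membered carbon ring with double bonds at C7-C1 and C9-C3, joined through the single bond C1-C9. The fifth ring atom is an unlabelled methylene carbon, which links C3 and C7. C7, one end of the diene, carries a chlorine atom and no hydrogen; C3, the other end, carries one hydrogen. C1 and C9 carry one hydrogen each. The alkyne is `N#C[C:6]#[CH:8]`. Its triple bond C8-C6 has a hydrogen on C8 at one end and the cyano group on C6 at the other. Each partner thus has two different ends, and the drawing pairs them in one particular way: the chlorine-bearing C7 meets the hydrogen-bearing C8, and C3 meets the cyano-bearing C6.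

Nothing is broken outright. Across the diene, C7-C1 drops to a single bond, C9-C3 drops to a single bond, and C1-C9 rises to a double bond. In the alkyne, C8-C6 goes from triple to double. At the saddle point the six atoms C7, C1, C9, C3, C6 and C8 form a ring.

The product `N#C[C:6]1=[CH:8][C@:7]2(Cl)C[C@H:3]1[CH:9]=[CH:1]2` has a new six-membered carbon ring, bridged by the methylene carbon between C7 and C3. These two are now the bridgeheads: C7 holds the chlorine and C3 a hydrogen, and the cyano group stays on C6.

Geometries from B3LYP-D3(BJ)/def2-SVP; on them electronic energies in the gas phase, barriers from the separated molecules. From B3LYP/def2-SVP to B3LYP-D3(BJ)/def2-SVP this step's barrier goes from 18.6 kcal/mol to 10.8 kcal/mol: by -7.8 kcal/mol. That move has a median of -8.5 kcal/mol in its class (78 steps computed alike) and runs from -9.8 kcal/mol to -7.3 kcal/mol in eight of ten: this step lies inside that span. A next step of this class computed alike: its barrier at B3LYP/def2-SVP plus the class's median, give or take 1.3 kcal/mol, is what to expect at B3LYP-D3(BJ)/def2-SVP: it held in eight of ten or more of these steps. On this step itself 18.6 kcal/mol with the median added gives 10.1 kcal/mol, 0.7 kcal/mol from the 10.8 kcal/mol at B3LYP-D3(BJ)/def2-SVP: within that allowance.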